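`F[C:6]([CH:2]=[CH2:3])=[CH2:9].O=C[C:7](Br)=[CH2:5]`

Six reacting atoms form the ring in which the bonds change: C9, C6, C2 and C3 from the diene, C5 and C7 from the alkene. The diene is `F[C:6]([CH:2]=[CH2:3])=[CH2:9]`, an open chain of four carbons with two double bonds. Its two ends, C3 and C9, are methylene carbons. Of its two inner carbons, C2 carries a hydrogen and C6 carries the fluorine. The alkene is `O=C[C:7](Br)=[CH2:5]`. One of its carbons, C5, is a methylene end. The other, C7, carries a bromine and a formyl group and has no hydrogen on it.

The two molecules join at two places. The new bond C3-C5 forms between two methylene carbons. The new bond C9-C7 forms between a methylene carbon and the carbon that holds the bromine and the formyl group. Inside the old diene, C2-C6 rises to a double bond. C3-C2 drops to a single bond, and C6-C9 drops to a single bond. In the old alkene, C5-C7 drops to a single bond. Nothing leaves: every atom of both molecules ends up in the one product.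

That product is `O=C[C@@:7]1(Br)[CH2:9][C:6](F)=[CH:2][CH2:3][CH2:5]1`, a six-membered carbon ring with one double bond in it. The fluorine stays on C6, now one end of the ring's double bond, with C2 at the other end. The bromine and the formyl group both stay on C7, a ring carbon that is a stereocentre as drawn. C9 is a ring methylene between C6 and C7. Going the other way round the ring, C5 and C3 are two methylene carbons that link C7 to C2. The transition state on this path is exo, with the formyl group s-cis to the C5-C7 double bond.

For this reaction's class there is a card, counted over 39 reactions that we computed ourselves; as drawn, each is a Diels-Alder reaction, and each has a path that joins its two ends; all of them are computed here along the path that puts the dienophile's carbonyl, cyano or nitro group exo (away from the diene's inner carbons) and places the carbon that bears it 1,3 to the diene's substituted carbon on the new ring, and pair a 2-substituted open-chain diene with a 1,1-disubstituted alkene. A barrier counts from the separated molecules; all energies are electronic, at ωB97M-V/def2-TZVP//B3LYP-D3(BJ)/def2-SVP in the gas phase. The card's barriers have a median of 17.6 kcal/mol; eight of ten lie between 15.8 kcal/mol and 18.5 kcal/mol. The card's test on itself: each member is left out in turn and given the median of the others; the mean absolute error is 1.0 kcal/mol, and 90% of the estimates lie within two kcal/mol. The card's estimate for this reaction, made without it, comes to 17.6 kcal/mol. The calculation gives a barrier of 18.3 kcal/mol. Among the card's barriers this one lies inside the span that holds eight of ten. The estimate missed by 0.7 kcal/mol, too low; that is about as large as the card's mean error of 1.0 kcal/mol. At the saddle point, C3-C5: between 1.99 Å and 2.11 Å in eight of ten of the card's reactions, 2.05 Å by the card's estimate, 1.99 Å in the calculation; C9-C7: between 2.45 Å and 2.64 Å in eight of ten of the card's reactions, 2.53 Å by the card's estimate, 2.68 Å in the calculation. By how far its bonds have changed, this is an early transition state.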